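What could a forecaster see, and what could it not? It could see the structures and the bonds that change; it could see no energy and no distance. The reaction as drawn is `C[C:7](=[C:1](\C)N)/[C:9](N)=[CH:5]\C>>C[C:7]1=[C:9](N)[CH:5](C)[C:1]1(C)N`. The open chain runs C1, C7, C9, C5, with double bonds at C7-C1 and C9-C5. C1 bears a methyl group and an amino group, C7 a methyl group, C9 an amino group, and C5 a methyl group and a hydrogen. On the right of the arrow C1 is joined to C5, so a four-membered ring closes. C1-C5 is the new bond, C9-C7 rises to a double bond, and C9-C5 and C7-C1 each drop to a single bond. Three things have to be known beyond this: how high the climb is, how long the new bond is at the top of it, and where on the path that top lies. None of them can be read off a drawing.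

The forecaster reasoned that this would be a thermal electrocyclic closure of a diene to a cyclobutene. It reasoned that the two ends of the chain would twist in the same sense. The forecaster thought the barrier would be set by the cost of twisting both double bonds out of conjugation and bending the chain into the ring. It expected the amino groups on C1 and C9 to lose part of their delocalisation on the way up, which would add to the cost. The forecaster reasoned that the substituents around the forming bond would make the ring and the transition state dearer still. It expected no special lowering from any quarter. The forecaster expected a barrier somewhat above that of an unsubstituted diene closing to a cyclobutene. The C1-C5 distance at the transition state should be clearly shortened from the open chain and should remain far from a full bond. The forecaster judged the transition state to be late because the closure would run uphill and the cost of the ring would already be largely built in.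

Each of these claims needs its number. Energies need a convention: unless something else is named, an energy here is an electronic energy at ωB97M-V/def2-TZVP on geometries from B3LYP-D3(BJ)/def2-SVP in the gas phase, and a barrier is counted from the minimum at the reactant end of the path. How far apart do the two ends of the path lie? The calculation has a 5.8 kcal/mol reaction energy in electronic energy between the minima at the two ends of the path at ωB97M-V/def2-TZVP//B3LYP-D3(BJ)/def2-SVP in the gas phase. Does one climb connect them, or several? The path has a single stage. The optimised structure at the top has a single imaginary frequency of 434i cm-1.

How high is that climb, and does the answer depend on the method? With the saddle point and the minima on both sides kept as optimised at B3LYP-D3(BJ)/def2-SVP, the barrier in electronic energy above the minimum at the reactant end of the path in the gas phase comes to 45.6 kcal/mol at B3LYP-D3(BJ)/def2-SVP, 50.4 kcal/mol at M06-2X/def2-TZVP and 48.9 kcal/mol at ωB97M-V/def2-TZVP. The blind forecast of 40.0 kcal/mol for the barrier in electronic energy above the minimum at the reactant end of the path at ωB97M-V/def2-TZVP//B3LYP-D3(BJ)/def2-SVP in the gas phase came out 8.9 kcal/mol too low.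

Next comes the new bond, the one distance that was put at stake. The calculation places C1-C5 at 2.31 Å at the transition state. The forecast of 2.12 Å for C1-C5 came out 0.19 Å too short. For scale, the closed ring has C1-C5 at 1.60 Å at the product end of the path.

A distance alone leaves open how much bonding is there, and a sceptic wants a second measure. For that, charges are IAO charges and bond orders are Wiberg bond orders in the IAO basis, at B3LYP-D3(BJ)/def2-SVP. Do the two carbons that join carry a shifting charge on the way up? At one terminus the calculation has C5 with a charge of -0.24 e at the reactant end of the path and C5 with a charge of -0.25 e at the transition state. At the other stand C1 with a charge of 0.12 e at the reactant end of the path and C1 with a charge of 0.18 e at the transition state.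

How far has each changing bond moved at the top? The new bond appears as C1-C5 with a bond order of 0.45, and C1-C5 has covered 48% of the way to its product bond order. Along the chain the calculation shows C9-C5 with a bond order of 1.25, C9-C7 with a bond order of 1.46 and C7-C1 with a bond order of 1.21. The blind forecast that the transition state would be late does not hold: the transition state is central.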